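Two phosphorus atoms, an aryl carbon and an alkene carrying a methyl ester sit next to the palladium in the step I want you to look at: `[Pd+:3]<-1<-2(<-[CH:6](=[CH2:2]2)C(OC)=O)(<-[P:1](CC[P:4]1(C)C)(C)C)[c:5]1cc(Cl)cc(NC2C[C@@H](C)[C@H](C(=O)OC)C(C=2)=O)c1>>[Pd+:3]<-1<-2(<-[P:1](C)(CC[P:4]2(C)C)C)[C@@H:6](C(=O)OC)[CH2:2][c:5]21cc(Cl)cc(c2)NC1C[C@@H](C)[C@@H](C(C=1)=O)C(=O)OC`.

The step is the shift of an aryl carbon from cationic palladium to a bound alkene. Look first at the aryl ring that holds C5: it also bears a chlorine and an amino nitrogen, and that nitrogen joins a six-membered ring with a ketone, a methyl group and a methyl ester. OrbMol v2 (a neural network potential) yielded both energies and geometries. An arrow shows a ligand atom that lends electrons to the metal, and neighbouring carbons with arrows are held side-on as one unit. In the starting complex Pd3 holds bis(dimethylphosphino)ethane. The alkene pairs C6, which holds the ester, with C2, a terminal methylene carbon. In the drawing C5-C2 forms while Pd3-C2 breaks and Pd3-C5 loosens. The product drawing has C2 joined to both C5 and C6, and C6 sits on the palladium as an alkyl carbon, still holding its ester. The six-membered ring keeps its ketone, methyl group and ester in both drawings.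

The drawing leaves several things open. What charge does the whole complex carry? The system holds one positive charge in all, with no counterion. Does the alkene have to turn before C5 can reach C2? The alkene starts near the plane of the other ligands, so no turn from an upright form is in the barrier. Which atoms stand opposite each other on the palladium at each end of the step? On Pd3, C5 lies opposite P4 at the start and C6 opposite P1 at the end; forms with the ligands rearranged were not computed. Does C5 leave the metal once it has joined C2? At the end C5 still fills a site on Pd3, and the drawing gives this looser hold as an arrow.

How does the shape run through the three points? Take the carbon skeleton first. C5-C2 is 2.68 Å in the reactant form, 2.10 Å at the transition state and 1.51 Å in the product form. At the saddle point C6-C2 measures 1.42 Å; it is 1.36 Å in the reactant form and 1.52 Å in the product form. Then come the atoms on the palladium. Pd3-C5 moves from 2.07 Å in the reactant form to 2.12 Å at the transition state. Pd3-C2 goes from 2.34 Å through 2.32 Å at the transition state to 2.74 Å. Pd3-C6 moves from 2.14 Å in the transition state to 2.11 Å in the product form. The phosphorus pair goes with them. Pd3-P4 moves from 2.37 Å through 2.30 Å at the saddle to 2.24 Å. Pd3-P1 is 2.27 Å in the reactant form, 2.30 Å in the transition state and 2.37 Å in the product form. One angle at the metal completes the picture. The angle C5-Pd3-C6 is 105° in the reactant form and 89° at the saddle.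

What does all this cost? OrbMol v2 aims to copy ωB97M-V/def2-TZVPD, and a small network trained at that level on like steps corrected the electronic energies. Take the energies in order, from the reactant form onward. Barriers count from the starting minimum, as gas-phase electronic energy, unless said otherwise. The forward step has a barrier of 6.2 kcal/mol in electronic energy. The barrier is that of a single starting conformer. Beside it stands 6.1 kcal/mol as the free energy of activation at 298 K and one atmosphere (low modes after Grimme). The thermal terms were taken from the potential without the correction. And the overall balance? Counted from the start, the final form is 24.5 kcal/mol lower in electronic energy. In free energy at 298 K the end lies at -23.9 kcal/mol against the start. The product form faces a return barrier of 30.7 kcal/mol in electronic energy.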